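I start with the structure, `C1CC([C@H:8]([O:7][CH:5]=[CH2:9])[CH:4]=[CH2:6])C1`. C8 carries four things: a hydrogen, the cyclobutyl ring, the oxygen O7 and the vinyl group made of C4 and C6. O7 in turn carries a second vinyl group, C5 and C9. That is an allyl unit and a vinyl unit joined through one oxygen.

Now I trace the chain. C9, C5, O7, C8, C4, C6. Six atoms, with the two methylene ends C9 and C6 at the outside. In the product `C1CC(/[CH:8]=[CH:4]/[CH2:6][CH2:9][CH:5]=[O:7])C1` these ends are joined. C9-C6 forms. O7-C8 breaks. C5-O7 rises to a double bond, which gives the aldehyde. C8-C4 rises to a double bond next to the cyclobutyl ring. C9-C5 drops to a single bond. C4-C6 drops to a single bond. The cyclobutyl ring has four carbons and stays as drawn.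

At the saddle point the reacting atoms form a ring of six atoms, and its shape is a boat. The saddle point and the minima on both sides were optimised at B3LYP-D3(BJ)/def2-SVP. Every other level is a single point on those geometries.

What is open? How high is the barrier at the level of the geometries? What does each other level do to that number?

I fix the convention before any energy: energies are given in electronic energy at B3LYP-D3(BJ)/def2-SVP in the gas phase, unless something else is named, and a barrier is counted from the reactant at its lowest located minimum.

The shifts come next, level by level. I keep the functional and swap the basis set: in electronic energy in the gas phase, the change from B3LYP-D3(BJ)/def2-SVP to B3LYP-D3(BJ)/6-31G(d)//B3LYP-D3(BJ)/def2-SVP lowers the barrier, counted from the reactant at its lowest located minimum, by 1.1 kcal/mol. Then the next name: in electronic energy in the gas phase, the change from B3LYP-D3(BJ)/def2-SVP to PBE0-D3(BJ)/def2-TZVP//B3LYP-D3(BJ)/def2-SVP raises the barrier, counted from the reactant at its lowest located minimum, by 2.1 kcal/mol. For the third I note that in electronic energy in the gas phase, the change from B3LYP-D3(BJ)/def2-SVP to M06-2X/6-311+G(d,p)//B3LYP-D3(BJ)/def2-SVP raises the barrier, counted from the reactant at its lowest located minimum, by 7.5 kcal/mol. Two levels remain. For one of them, in electronic energy in the gas phase, the change from B3LYP-D3(BJ)/def2-SVP to ωB97X-D/6-311+G(d,p)//B3LYP-D3(BJ)/def2-SVP raises the barrier, counted from the reactant at its lowest located minimum, by 5.9 kcal/mol. For the other, in electronic energy in the gas phase, the change from B3LYP-D3(BJ)/def2-SVP to ωB97X-D/def2-SVP//B3LYP-D3(BJ)/def2-SVP raises the barrier, counted from the reactant at its lowest located minimum, by 8.0 kcal/mol.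

Now the barriers themselves. The calculation gives a 29.2 kcal/mol barrier in electronic energy above the reactant at its lowest located minimum at B3LYP-D3(BJ)/def2-SVP in the gas phase. With the other basis set I have a 28.1 kcal/mol barrier in electronic energy above the reactant at its lowest located minimum at B3LYP-D3(BJ)/6-31G(d)//B3LYP-D3(BJ)/def2-SVP in the gas phase. Next stands a 31.3 kcal/mol barrier in electronic energy above the reactant at its lowest located minimum at PBE0-D3(BJ)/def2-TZVP//B3LYP-D3(BJ)/def2-SVP in the gas phase. Then comes a 36.7 kcal/mol barrier in electronic energy above the reactant at its lowest located minimum at M06-2X/6-311+G(d,p)//B3LYP-D3(BJ)/def2-SVP in the gas phase. The fifth entry is a 35.1 kcal/mol barrier in electronic energy above the reactant at its lowest located minimum at ωB97X-D/6-311+G(d,p)//B3LYP-D3(BJ)/def2-SVP in the gas phase. The sixth is a 37.2 kcal/mol barrier in electronic energy above the reactant at its lowest located minimum at ωB97X-D/def2-SVP//B3LYP-D3(BJ)/def2-SVP in the gas phase.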